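How high is the barrier in this reaction: `c1cc(sc1C[N:6](CCC[CH2:1][Br:3])[C@H]1CC[C@H](C1)O)-c1cc([C@@H](C)NC(=O)c2cc(ccc2C)NC(=O)C)ccc1>>C1C[N+:6](Cc2sc(-c3cc(ccc3)[C@H](NC(c3cc(ccc3C)NC(C)=O)=O)C)cc2)([CH2:1]C1)[C@@H]1C[C@@H](CC1)O.[Br-:3]`? As drawn, the step is a cyclisation in which an amine expels bromide from its own chain.

What has to be known first is what the structures themselves give. On the left, N6 carries three carbon groups: a methylene on the thiophene ring, a cyclopentane ring with a hydroxyl group, and a four-carbon chain whose terminal carbon C1 holds Br3. C1 carries two hydrogens and the next carbon of the chain. The right side holds a new five-membered ring and a separate bromide ion. Two bonds change: N6-C1 forms and C1-Br3 breaks. N6 carries a formal positive charge in the product.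

How long are the two bonds at the saddle point? In the reactant, the computation gives C1-Br3 measuring 1.95 Å at the path's start. The saddle point shows an N6-C1 length of 2.06 Å and C1-Br3 at 2.51 Å at the saddle point. The product has N6-C1 measuring 1.52 Å at the path's end.

Do distances alone tell how much of each bond is present? A second measure comes in here: bond orders are of Wiberg's kind, computed with GFN2-xTB. What bond orders stand at the saddle point? The computed structure has N6-C1 with a bond order of 0.32 at the saddle point, beside C1-Br3 with a bond order of 0.55.

That leaves the question from the opening, and the height has to come from a calculation. Both geometries and energies stem from the neural network potential OrbMol v2. For the height of the step, numbers mean gas-phase free energy (298 K and 1 atm, low modes after Grimme), measured from the minimum on the reactant side, where nothing else is named. The answer is a 24.7 kcal/mol barrier. And what separates the two sides in energy? The step comes with a -0.3 kcal/mol reaction energy between the minima at either end, with the products still together as an ion pair. The path started from one starting conformer. The potential approximates ωB97M-V with def2-TZVPD.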